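When `[CH2:2]=[CH:5]/[CH:4]=[CH:6]/C` meets `[CH2:7]=[CH:8]C(=O)C1CC1`, which of the four ways of closing the new ring comes to the smallest barrier?

Begin with the atoms. In the diene, C2 is the bare methylene end and C6 is the end that carries the methyl group. In the ketone, C7 is the bare methylene end of the double bond and C8 is the carbon that carries the carbonyl group with its cyclopropyl ring. Two pairings of these ends are open. The ortho pairing is drawn as `C/[CH:6]=[CH:4]/[CH:5]=[CH2:2].O=C(C1CC1)[CH:8]=[CH2:7]>>C[C@@H:6]1[CH:4]=[CH:5][CH2:2][CH2:7][C@@H:8]1C(=O)C1CC1`: C2-C7 forms and C6-C8 closes the ring. The meta pairing is drawn as `C/[CH:6]=[CH:4]/[CH:5]=[CH2:2].O=C(C1CC1)[CH:8]=[CH2:7]>>C[C@@H:6]1[CH:4]=[CH:5][CH2:2][C@@H:8](C(=O)C2CC2)[CH2:7]1`: C2-C8 forms and C6-C7 closes the ring. Either way C5-C4 rises to a double bond, and C2-C5, C4-C6 and C7-C8 drop to single bonds.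

Each pairing comes in an endo and an exo form. The endo ortho path leads to `C[C@@H:6]1[CH:4]=[CH:5][CH2:2][CH2:7][C@@H:8]1C(=O)C1CC1` and the exo ortho path to `C[C@H:6]1[CH:4]=[CH:5][CH2:2][CH2:7][C@@H:8]1C(=O)C1CC1`; the exo meta path leads to `C[C@@H:6]1[CH:4]=[CH:5][CH2:2][C@@H:8](C(=O)C2CC2)[CH2:7]1` and the endo meta path to `C[C@@H:6]1[CH:4]=[CH:5][CH2:2][C@H:8](C(=O)C2CC2)[CH2:7]1`. In the ortho products, the carbon with the methyl group and the carbon with the carbonyl group are neighbours in the ring of six atoms. In the meta products, one ring carbon stands between them. All four transition states have the reacting atoms in a ring of six atoms, and each is s-cis: the oxygen of the carbonyl group on C8 lies on the same side of its bond to C8 as the double bond between C7 and C8.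

Three things are open. How far has each new bond come at each transition state? How high is each barrier? And do ortho and meta, or endo and exo, part the paths at all?

By bond order is meant the Wiberg bond order in the IAO basis, at B3LYP-D3(BJ)/def2-SVP. Start with the ortho pairing. C2-C7 has made 48% of its change in bond order at the transition state of the endo ortho path, and C6-C8 has made 21% of its change in bond order. How high does this saddle point lie? The level is ωB97M-V/def2-TZVP//B3LYP-D3(BJ)/def2-SVP in the gas phase, the energies are given in electronic energy and a barrier is counted from the separated molecules, unless something else is named. The endo ortho path has a 14.5 kcal/mol barrier in electronic energy above the separated molecules at ωB97M-V/def2-TZVP//B3LYP-D3(BJ)/def2-SVP in the gas phase on the endo ortho path.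

The exo ortho path makes the same two bonds. C2-C7 has made 48% of its change in bond order at the transition state of the exo ortho path, and C6-C8 has made 22% of its change in bond order. This path has a 15.3 kcal/mol barrier in electronic energy above the separated molecules at ωB97M-V/def2-TZVP//B3LYP-D3(BJ)/def2-SVP in the gas phase on the exo ortho path.

Turn to the meta pairing, with C2-C8 and C6-C7 as the new bonds. C2-C8 has made 27% of its change in bond order at the transition state of the exo meta path, and C6-C7 has made 43% of its change in bond order. The exo meta path has a 16.0 kcal/mol barrier in electronic energy above the separated molecules at ωB97M-V/def2-TZVP//B3LYP-D3(BJ)/def2-SVP in the gas phase on the exo meta path. In the endo form, C2-C8 has made 26% of its change in bond order at the transition state of the endo meta path, and C6-C7 has made 44% of its change in bond order. The endo meta path comes to a 15.4 kcal/mol barrier in electronic energy above the separated molecules at ωB97M-V/def2-TZVP//B3LYP-D3(BJ)/def2-SVP in the gas phase on the endo meta path.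

Now the barriers side by side, beginning with the two ortho paths. The barrier in electronic energy above the separated molecules at ωB97M-V/def2-TZVP//B3LYP-D3(BJ)/def2-SVP in the gas phase of the endo ortho path and that of the exo ortho path lie 0.8 kcal/mol apart, which counts as about the same. The endo ortho path and the exo ortho path lie too close to name a winner. Across all four paths, the calculation has a range of 1.5 kcal/mol between the lowest and the highest value of the barrier in electronic energy above the separated molecules at ωB97M-V/def2-TZVP//B3LYP-D3(BJ)/def2-SVP in the gas phase in the series. Next, one path from each pairing: the barrier in electronic energy above the separated molecules at ωB97M-V/def2-TZVP//B3LYP-D3(BJ)/def2-SVP in the gas phase on the endo ortho path, 14.5 kcal/mol, is lower than that on the exo meta path, 16.0 kcal/mol. The barrier in electronic energy above the separated molecules at ωB97M-V/def2-TZVP//B3LYP-D3(BJ)/def2-SVP in the gas phase of the endo ortho path and that of the endo meta path lie 0.9 kcal/mol apart, which counts as about the same. Inside the meta pairing, the barrier in electronic energy above the separated molecules at ωB97M-V/def2-TZVP//B3LYP-D3(BJ)/def2-SVP in the gas phase on the endo meta path, 15.4 kcal/mol, and that on the exo meta path, 16.0 kcal/mol, are about the same.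

And the products? In rising order of the reaction energy in electronic energy between the separate, relaxed molecules of the two sides at ωB97M-V/def2-TZVP//B3LYP-D3(BJ)/def2-SVP in the gas phase: the exo ortho path, -45.8 kcal/mol, and the endo meta path, -45.6 kcal/mol, and the exo meta path, -45.3 kcal/mol, and the endo ortho path, -45.1 kcal/mol, about the same.

What sets the transition states apart? On their place along the path, the transition state is early in all four paths. Do the two new bonds keep pace with each other? In rising order of the synchronicity at the transition state: the endo ortho path, 0.62, and the exo ortho path, 0.64, about the same; the endo meta path, 0.75, and the exo meta path, 0.77, about the same. Both C6-C8 and C2-C8 end on C8, the atom with the carbonyl group. For the ortho pairing, at the transition state of the endo ortho path, C6-C8 is less advanced than C2-C7, and at the transition state of the exo ortho path, C6-C8 is less advanced than C2-C7. For the meta pairing, at the transition state of the endo meta path, C2-C8 is less advanced than C6-C7, and at the transition state of the exo meta path, C2-C8 is less advanced than C6-C7.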